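In `C[N+:7](=[CH2:2])[N-:9]C(=O)C(F)(F)F.Br[C:1]#[CH:3]>>C[N:7]1[CH2:2][CH:3]=[C:1](Br)[N:9]1C(=O)C(F)(F)F`, the bonds that have to be made are C2-C3 and N9-C1.

As drawn, from left to right, this step is a 1,3-dipolar cycloaddition of an azomethine imine to an alkyne.

On the left stands the azomethine imine `[CH2:2]=[N+:7](C)[N-:9]C(=O)C(F)(F)F`, an open-chain molecule with two formal charges. N7 carries the positive charge and a methyl group, and it is double-bonded to C2, a methylene carbon. N9, singly bonded to N7, carries the negative charge and a trifluoroacetyl group. Beside it stands the alkyne `[CH:3]#[C:1]Br`, with a triple bond between its two carbons: C1 bears the bromine and C3 bears a hydrogen. On the right stands `C[N:7]1[CH2:2][CH:3]=[C:1](Br)[N:9]1C(=O)C(F)(F)F`, a neutral molecule with a five-membered ring made of N7, C2, C3, C1 and N9. In this ring, the hydrogen-bearing alkyne carbon is joined to the methylene carbon, and the bromine-bearing alkyne carbon is joined to the acylated nitrogen. C2-N7 drops to a single bond, and the formal charges on N7 and N9 are gone. C3-C1 drops to a double bond. No atom leaves its partner in this step, and the ring closes with C1 and N9 both carrying their original substituents.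

Electronic energies in the gas phase are used throughout; both levels are run on one set of geometries, from B3LYP-D3(BJ)/def2-SVP; each reaction energy is taken between the separate, relaxed molecules of the two sides.

This step's reaction energy reads -61.9 kcal/mol at B3LYP-D3(BJ)/def2-SVP and -60.3 kcal/mol at ωB97M-V/def2-TZVP, a shift of +1.6 kcal/mol.

Over 137 counted steps of this class, the shift has a median of +1.7 kcal/mol, eight of ten from +0.7 kcal/mol to +2.8 kcal/mol; among those counted, this step lies inside that span.

On a further step of the class, its reaction energy at B3LYP-D3(BJ)/def2-SVP plus 1.7 kcal/mol stands for the one at ωB97M-V/def2-TZVP, allowing 1.1 kcal/mol, as far as that span reaches from the median; that margin is on the change of level alone.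

On this step: -61.9 kcal/mol plus 1.7 kcal/mol gives -60.2 kcal/mol; the value computed at ωB97M-V/def2-TZVP is -60.3 kcal/mol, 0.1 kcal/mol away, inside the margin.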